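Question: in which of its two orientations does `CC(C)=[S+][O-]` add across `C#CC[Si](C)(C)C` with the smaller barrier, and what separates the two transition states?

Answer: the drawn structures come first. In `C[C:7](C)=[S+:5][O-:1]` the carbon C7 carries two methyl groups and is double-bonded to S5. S5 bears a formal positive charge and holds O1, which bears a formal negative charge. In `C[Si](C)(C)C[C:9]#[CH:6]` the triple bond joins C6, the terminal carbon with its hydrogen, to C9, the internal carbon, which carries the trimethylsilylmethyl group. C7 and O1 are the two ends of the first molecule, so they can bridge the two alkyne carbons, and a five-membered ring closes that keeps S5 and O1 joined.

The fork lies in which alkyne carbon meets which end. On the substituted carbon at oxygen path, `C[C:7](C)=[S+:5][O-:1].C[Si](C)(C)C[C:9]#[CH:6]>>C[Si](C)(C)C[C:9]1=[CH:6][C:7](C)(C)[S:5][O:1]1`, C7-C6 forms and O1-C9 forms, giving `CC1(C)C=C(C[Si](C)(C)C)OS1`. On the substituted carbon at carbon path, `C[C:7](C)=[S+:5][O-:1].C[Si](C)(C)C[C:9]#[CH:6]>>C[Si](C)(C)C[C:9]1=[CH:6][O:1][S:5][C:7]1(C)C`, C7-C9 forms and O1-C6 forms, giving `C[C:7]1(C)[S:5][O:1][CH:6]=[C:9]1C[Si](C)(C)C`. Each path makes two new bonds, C7-S5 drops to a single bond in both, and the triple bond of the alkyne ends as a double bond in the ring. Only the pairing of the ends differs.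

The forecaster reasoned that C7 with its two methyl groups would suffer if C9 with its silylmethyl arm were forced onto it. The forecaster argued that this pairing would raise the transition state, and that the bare C6 at C7 with the small O1 at C9 would relieve the trouble. It reasoned that the silylmethyl group would act as a donor and enlarge the orbital coefficient at C6. It thought that C9 would best accommodate developing positive character. The forecaster judged that C6 should therefore pair with the softer C7, and that C9 should pair with the harder, negative O1. The forecaster expected that the substituted carbon at oxygen path would have the lower barrier, and that a clear separation would lie between the two barriers.

Energies are given in electronic energy at ωB97M-V/def2-TZVP//B3LYP-D3(BJ)/def2-SVP in the gas phase, unless something else is named, and a barrier is counted from the separated molecules. The blind forecast that the substituted carbon at oxygen path would have the lower barrier holds: the barrier in electronic energy above the separated molecules at ωB97M-V/def2-TZVP//B3LYP-D3(BJ)/def2-SVP in the gas phase on the substituted carbon at carbon path, 25.8 kcal/mol, is higher than that on the substituted carbon at oxygen path, 22.3 kcal/mol. The size of the separation: the blind forecast of 2.5 kcal/mol for the gap by which the substituted carbon at oxygen path would lie below the other, both barriers taken in electronic energy above the separated molecules at ωB97M-V/def2-TZVP//B3LYP-D3(BJ)/def2-SVP in the gas phase, came out 1.0 kcal/mol too small, which counts as a hit.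

Next come the transition states themselves. Bond orders are Wiberg bond orders in the IAO basis, at B3LYP-D3(BJ)/def2-SVP. At each of them the reacting atoms form a ring of five atoms. Take the new bonds C7-C6 and O1-C9: C7-C6 has covered 38% of the way to its product bond order at the transition state of the substituted carbon at oxygen path, and O1-C9 has covered 21% of the way to its product bond order. At the transition state of the substituted carbon at oxygen path, O1-C9 is less advanced than C7-C6. For the new bonds C7-C9 and O1-C6, C7-C9 has covered 31% of the way to its product bond order at the transition state of the substituted carbon at carbon path, and O1-C6 has covered 32% of the way to its product bond order. At the transition state of the substituted carbon at carbon path, O1-C6 and C7-C9 are about equally far along.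

With both saddle points in view, the substituted carbon at oxygen path is favoured over the substituted carbon at carbon path, of the paths computed, and the barrier in electronic energy above the separated molecules at ωB97M-V/def2-TZVP//B3LYP-D3(BJ)/def2-SVP in the gas phase of the substituted carbon at oxygen path lies 3.5 kcal/mol below that of the substituted carbon at carbon path.

What separates the two saddle points? One question is how far the forming bonds have come overall. The mean share of their change in bond order that the two forming bonds have made at the transition state of the substituted carbon at carbon path, 32%, and that at the transition state of the substituted carbon at oxygen path, 30%, are about the same. Where do the saddle points stand along their paths? The transition state is early in both paths. How evenly do the two new bonds move? The synchronicity at the transition state of the substituted carbon at carbon path, 0.99, is larger than that at the transition state of the substituted carbon at oxygen path, 0.71.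

What separates the two rings at the end of each path? The reaction energy in electronic energy between the separate, relaxed molecules of the two sides at ωB97M-V/def2-TZVP//B3LYP-D3(BJ)/def2-SVP in the gas phase on the substituted carbon at oxygen path, -49.2 kcal/mol, is lower than that on the substituted carbon at carbon path, -43.4 kcal/mol. Last comes the pair of barriers at the level of the geometries: the barrier in electronic energy above the separated molecules at B3LYP-D3(BJ)/def2-SVP in the gas phase on the substituted carbon at carbon path, 15.0 kcal/mol, is higher than that on the substituted carbon at oxygen path, 11.1 kcal/mol.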